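Start with what is on the drawing. The diene `c1csc(/[CH:3]=[CH:9]/[CH:5]=[CH2:1])c1` carries a thienyl group on C3, and its other end, C1, is a plain methylene. The aldehyde `CC(=O)OC[CH:2]=[O:8]` has an acetoxymethyl arm on its carbonyl carbon C2, and O8 is the carbonyl oxygen. So each partner has one end with a group on it: C3 on the diene and C2 on the aldehyde.

The carbonyl can span the diene in two ways. On the meta paths C1-C2 and C3-O8 form, as in `c1csc(/[CH:3]=[CH:9]/[CH:5]=[CH2:1])c1.CC(=O)OC[CH:2]=[O:8]>>CC(=O)OC[C@@H:2]1[CH2:1][CH:5]=[CH:9][C@@H:3](c2cccs2)[O:8]1`. On the ortho paths C3-C2 and C1-O8 form, as in `c1csc(/[CH:3]=[CH:9]/[CH:5]=[CH2:1])c1.CC(=O)OC[CH:2]=[O:8]>>CC(=O)OC[C@@H:2]1[C@H:3](c2cccs2)[CH:9]=[CH:5][CH2:1][O:8]1`. Either way two bonds form, C2-O8, C1-C5 and C3-C9 drop to single bonds, C5-C9 rises to a double bond, and the product is a six-membered ring holding one oxygen. Each way round comes as an exo and an endo path, which makes four products: exo meta `CC(=O)OC[C@@H]1CC=C[C@@H](c2cccs2)O1`, endo ortho `CC(=O)OC[C@H]1OCC=C[C@H]1c1cccs1`, endo meta `CC(=O)OC[C@@H]1CC=C[C@H](c2cccs2)O1` and exo ortho `CC(=O)OC[C@@H]1OCC=C[C@H]1c1cccs1`.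

From these structures the forecaster reasoned that the thienyl group on C3 would push electron density towards C1. It thought that C1 should then attack the electrophilic C2 and that O8 would go to C3. The ortho paths were expected to oppose this push and to bring the arm beside the thienyl group. The forecaster expected that both ortho paths would sit clearly above both meta paths. The forecaster judged that the saturated arm would gain nothing from an endo path and would only pay a penalty there. It expected that this penalty would be slight on the meta side and worst on the ortho side. The forecaster expected that the barriers would rise from exo meta through endo meta and exo ortho to endo ortho.

The level is ωB97M-V/def2-TZVP//B3LYP-D3(BJ)/def2-SVP in the gas phase, the energies are given in electronic energy and a barrier is counted from the separated molecules, unless something else is named. The blind forecast that the barriers would rise in the order the exo meta path, the endo meta path, the exo ortho path and the endo ortho path does not hold: in rising order of the barrier in electronic energy above the separated molecules at ωB97M-V/def2-TZVP//B3LYP-D3(BJ)/def2-SVP in the gas phase: the endo meta path, 20.9 kcal/mol, and the exo meta path, 21.5 kcal/mol, about the same; the endo ortho path, 23.5 kcal/mol; the exo ortho path, 25.8 kcal/mol.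

Now the bonds at each transition state. Bond orders are Wiberg bond orders in the IAO basis and charges are IAO charges, at B3LYP-D3(BJ)/def2-SVP. Take the exo meta path. C1-C2 has covered 55% of the way to its product bond order at the transition state of the exo meta path, and C3-O8 has covered 26% of the way to its product bond order. Read bond against bond, at the transition state of the exo meta path, C1-C2 is further along than C3-O8, and the transition state of the exo meta path is central.

Next, the endo ortho path, where the new bonds join other atoms. C3-C2 has covered 45% of the way to its product bond order at the transition state of the endo ortho path, and C1-O8 has covered 46% of the way to its product bond order. Here at the transition state of the endo ortho path, C1-O8 and C3-C2 are about equally far along, and the transition state of the endo ortho path is central.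

The endo meta path makes the same bonds as the exo meta path. C1-C2 has covered 55% of the way to its product bond order at the transition state of the endo meta path, and C3-O8 has covered 25% of the way to its product bond order. Bond against bond, at the transition state of the endo meta path, C1-C2 is further along than C3-O8, and the transition state of the endo meta path is early.

That leaves the exo ortho path. C3-C2 has covered 41% of the way to its product bond order at the transition state of the exo ortho path, and C1-O8 has covered 45% of the way to its product bond order. Once again, at the transition state of the exo ortho path, C1-O8 and C3-C2 are about equally far along, and the transition state of the exo ortho path is central.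

Back to the energies, and to the meta pair in the calculation: the barrier in electronic energy above the separated molecules at ωB97M-V/def2-TZVP//B3LYP-D3(BJ)/def2-SVP in the gas phase of the exo meta path and that of the endo meta path lie 0.6 kcal/mol apart, which counts as about the same. The endo meta path and the exo meta path lie too close to name a winner. Comparing the two endo paths, the barrier in electronic energy above the separated molecules at ωB97M-V/def2-TZVP//B3LYP-D3(BJ)/def2-SVP in the gas phase of the endo ortho path lies 2.6 kcal/mol above that of the endo meta path. Across the two paths set furthest apart, the barrier in electronic energy above the separated molecules at ωB97M-V/def2-TZVP//B3LYP-D3(BJ)/def2-SVP in the gas phase of the endo meta path lies 4.9 kcal/mol below that of the exo ortho path, and the series spans a range of 4.9 kcal/mol between the lowest and the highest value of the barrier in electronic energy above the separated molecules at ωB97M-V/def2-TZVP//B3LYP-D3(BJ)/def2-SVP in the gas phase in the series. The products can be set side by side as well: in rising order of the reaction energy in electronic energy between the separate, relaxed molecules of the two sides at ωB97M-V/def2-TZVP//B3LYP-D3(BJ)/def2-SVP in the gas phase: the exo meta path, -26.4 kcal/mol, and the exo ortho path, -26.0 kcal/mol, about the same; the endo meta path, -24.3 kcal/mol, and the endo ortho path, -23.8 kcal/mol, about the same.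

Now the charges on the carbons at the ends of the new bonds. The exo meta path has a charge of -0.29 e on C1 at the transition state of the exo meta path, with a charge of -0.01 e on C3 and a charge of 0.15 e on C2. The endo ortho path has a charge of -0.16 e on C3 at the transition state of the endo ortho path, with a charge of -0.11 e on C1 and a charge of 0.15 e on C2. The endo meta path shows a charge of -0.29 e on C1 at the transition state of the endo meta path, with a charge of -0.02 e on C3 and a charge of 0.17 e on C2. The exo ortho path shows a charge of -0.16 e on C3 at the transition state of the exo ortho path, with a charge of -0.11 e on C1 and a charge of 0.16 e on C2.

The carbonyl oxygen remains. In rising order of the charge on O8 at the transition state: the endo meta path, -0.50 e, and the exo meta path, -0.49 e, about the same; the endo ortho path, -0.42 e, and the exo ortho path, -0.41 e, about the same.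

Does the charge on O8 at the transition state go along with the barrier?

Among the four paths, in every pair that differs in both, the lower barrier in electronic energy above the separated molecules at ωB97M-V/def2-TZVP//B3LYP-D3(BJ)/def2-SVP in the gas phase goes with the more negative charge on O8 at the transition state; in one further pair the barrier differs though that charge does not.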